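Look at the bonds that have to change in `COC[C:9]#[C:4][CH2:1][O:3][S:8]c1ccccc1>>COC[C:9](=[C:4]=[CH2:1])[S@@:8](c1ccccc1)=[O:3]`: C9-S8 forms and C1-O3 breaks. Now take the drawing atom by atom. S8 starts on O3 and ends on C9, the alkyne carbon that carries the methoxymethyl group. C1 gives up its oxygen and stays joined to C4. In the same step, C4-C1 gains double-bond character and O3-S8 rises to a double bond, and C9-C4, drawn triple on the left, is drawn double on the right. The phenyl ring stays on S8 throughout.

The step drawn here, read from left to right, is a [2,3]-sigmatropic rearrangement of a propargylic sulfenate to an allenyl sulfoxide.

At the transition state the reacting atoms form a ring of five atoms: C1, C4, C9, S8 and O3. How high does that saddle point stand? And when you say "the barrier", which number do you mean? One saddle point can be quoted as several numbers, all of them correct, so you have to say what you are counting.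

Fix the terms before any value: energies are given in electronic energy at ωB97M-V/def2-TZVP//B3LYP-D3(BJ)/def2-SVP in the gas phase and a barrier is counted from the reactant at its lowest located minimum, unless something else is named. The calculation finds a 21.2 kcal/mol barrier above the reactant at its lowest located minimum, in electronic energy at ωB97M-V/def2-TZVP//B3LYP-D3(BJ)/def2-SVP in the gas phase.

Now let the molecule vibrate. What does the zero-point term do? It brings you to a 19.8 kcal/mol barrier above the reactant at its lowest located minimum, in electronic energy with zero-point energy at ωB97M-V/def2-TZVP//B3LYP-D3(BJ)/def2-SVP in the gas phase. Take the thermal terms next, and you arrive at a 19.4 kcal/mol barrier above the reactant at its lowest located minimum, in enthalpy at ωB97M-V/def2-TZVP//B3LYP-D3(BJ)/def2-SVP in the gas phase.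

What do you quote when someone asks for the free energy? The free energy of activation is the difference in Gibbs free energy between the saddle point and the reactant, the quantity that enters the rate of the step. For this step you read a 21.9 kcal/mol barrier above the reactant at its lowest located minimum, in free energy (harmonic, 1 atm) at ωB97M-V/def2-TZVP//B3LYP-D3(BJ)/def2-SVP in the gas phase. Turn to the treatment of the low modes, and you have a 20.7 kcal/mol barrier above the reactant at its lowest located minimum, in free energy (low modes after Grimme, 1 atm) at ωB97M-V/def2-TZVP//B3LYP-D3(BJ)/def2-SVP in the gas phase.

Last comes the standard state. Change it, and the harmonic treatment stands at a 21.9 kcal/mol barrier above the reactant at its lowest located minimum, in free energy (harmonic, 1 M) at ωB97M-V/def2-TZVP//B3LYP-D3(BJ)/def2-SVP in the gas phase. The same change with the low modes after Grimme leaves you with a 20.7 kcal/mol barrier above the reactant at its lowest located minimum, in free energy (low modes after Grimme, 1 M) at ωB97M-V/def2-TZVP//B3LYP-D3(BJ)/def2-SVP in the gas phase.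

Where does the step lead? Its end is the sulfoxide `C=C=C(COC)[S@](=O)c1ccccc1`. The step shows a reaction energy that comes to 5.6 kcal/mol between the minima at the two ends of the path, in electronic energy at B3LYP-D3(BJ)/def2-SVP in the gas phase. The step has a reaction energy that comes to -2.3 kcal/mol between the minima at the two ends of the path, in electronic energy at ωB97M-V/def2-TZVP//B3LYP-D3(BJ)/def2-SVP in the gas phase.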